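Trace the step `C[C:3]([N+](=O)[O-])=[CH2:6].N#Cc1cccc([C:10](=[O:1])[O:8][OH:2])c1>>C[C@:3]1([N+](=O)[O-])[CH2:6][O:2]1.N#Cc1cccc([C:10]([OH:1])=[O:8])c1` along its path, and state where the transition state lies and in what order the bonds change.

Three bonds have to be made, C6-O2, C3-O2 and H2-O1, and two have to be broken, O2-H2 and O2-O8. In the alkene `[CH2:6]=[C:3](C)[N+](=O)[O-]`, C3 carries a methyl group and the nitro group and is double-bonded to the methylene end C6. In the peracid `N#Cc1cccc([C:10](=[O:1])[O:8][OH:2])c1`, C10 is double-bonded to O1 and single-bonded to O8, O8 is joined to O2, and O2 holds H2; the benzene ring on C10 also carries a cyano group. The product `C[C@:3]1([N+](=O)[O-])[CH2:6][O:2]1` holds a three-membered ring of two carbons and one oxygen. O2 is bonded to both C3 and C6 there, and C6-C3 drops to a single bond. In `N#Cc1cccc([C:10](=[O:8])[OH:1])c1`, the former H2 stands on O1, C10-O1 drops to a single bond and O8-C10 rises to a double bond.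

The step drawn here, read from left to right, is an epoxidation of an alkene by a peracid (the Prilezhaev reaction).

For all that comes now, energies are given in electronic energy at B3LYP-D3(BJ)/def2-SVP in the gas phase and a barrier is counted from the complex of the two partners, unless something else is named. Likewise, bond orders are Wiberg bond orders in the IAO basis and charges are IAO charges.

The atoms to watch are O2, with its contacts to C6, C3, H2 and O8, and O1, with its contact to H2. Once 1% of the stretch of the path in which the bonds change lies behind, the electronic energy at B3LYP-D3(BJ)/def2-SVP in the gas phase has come to 9.6 kcal/mol above the complex of the two partners; C6-O2 measures 2.52 Å (bond order 0.03), C3-O2 measures 2.62 Å (0.03), H2-O1 measures 1.75 Å (0.10), O2-H2 measures 0.99 Å (0.76), O2-O8 measures 1.43 Å (0.95).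

Where does the transition state lie? The transition state lies at 49% of the stretch of the path in which the bonds change. In the calculation the climb to this transition state comes to a barrier of 25.2 kcal/mol above the complex of the two partners, in electronic energy at B3LYP-D3(BJ)/def2-SVP in the gas phase. Right beside it stands a barrier of 32.6 kcal/mol above the complex of the two partners, in electronic energy at ωB97M-V/def2-TZVP//B3LYP-D3(BJ)/def2-SVP in the gas phase.

Is this transition state early or late? Early or late is judged here by the bond orders: on average the several forming and breaking bonds have come 31% of their way at the transition state (early under 40%, late over 60%), which makes it early; the place on the way, in per cent of the stretch, is a second measure. How does O2-O8 stand against C6-O2 at this point? O2-O8 and C6-O2 are about equally far along at the transition state. And how does O2-O8 stand against H2-O1? At the transition state, O2-O8 is further along than H2-O1.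

Do the bonds change together or one after the other? Along the path O2-O8 changes before O2-H2, and along the path H2-O1 lags behind C6-O2. At what points of the stretch are the two new bonds at O2 half changed? C6-O2 is half changed at 53% of the stretch of the path in which the bonds change, and C3-O2 is half changed at 68% of that stretch. What of H2, which has to leave O2 for O1? Along the path H2-O1 and O2-H2 change together. For the step as a whole, along the path the bonds change in one stage.

Further on, the same five bonds are read again at O2, O1 and H2. Once 100% of the stretch of the path in which the bonds change lies behind, the electronic energy at B3LYP-D3(BJ)/def2-SVP in the gas phase has come to 26.5 kcal/mol below the complex of the two partners; C6-O2 measures 1.43 Å (bond order 0.93), C3-O2 measures 1.60 Å (0.83), H2-O1 measures 0.99 Å (0.72), O2-H2 measures 1.64 Å (0.14), O2-O8 measures 2.32 Å (0.02). The path goes on beyond the point at 100% of that stretch: the energy there is still 26.9 kcal/mol above the minimum at the product end of the path. The calculation gives a -53.4 kcal/mol reaction energy between the minima at the two ends of the path, in electronic energy at B3LYP-D3(BJ)/def2-SVP in the gas phase.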